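Two bonds change in `c1ccc(-c2sc3c(cc(Cl)c[n:8]3)c2C2=NCCN2)cc1.C=C[CH2:4][Br:3]>>c1(c[n+:8]([CH2:4]C=C)c2sc(-c3ccccc3)c(c2c1)C1NCCN=1)Cl.[Br-:3]`: N8-C4 forms and C4-Br3 breaks. In the substrate, N8 is a neutral ring nitrogen in a six-membered ring fused to a five-membered ring that contains sulfur. In the allyl bromide, C4 is a methylene carbon between Br3 and a carbon-carbon double bond. In the product, N8 carries a formal positive charge and Br3 stands alone as bromide. In kind, the step is a displacement of halide from an alkyl halide by the ring nitrogen of a pyridine-type ring.

How high is the saddle point of this step? One saddle point can carry several correct numbers, each with its own kind of energy and its own zero, so both have to be named. For what comes next, values are gas-phase electronic energy, measured from the isolated molecules, where nothing else is named. The origin of geometries and energies is OrbMol v2 (a neural network potential). In the calculation this step has a barrier of 29.9 kcal/mol in electronic energy above the separate molecules. The barrier rests on one initial conformer.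

What happens to that number when the bare electronic energy gives way to free energy? In the treatment of low modes after Grimme, each vibration's entropy lies between that of a harmonic oscillator and that of a free rotor, the softer the vibration the closer to the rotor, while zero-point energy and enthalpy stay harmonic. Free energy (1 atm, 298 K, Grimme's treatment of low modes) in place of electronic energy lifts the barrier from the separated molecules by 13.6 kcal/mol. The computed figure for the step is then a barrier of 43.5 kcal/mol in free energy above the separated molecules.

Where does the count begin for two partners? Beside the separate molecules stands a second zero, the two partners gathered in one structure. The electronic barrier is 6.8 kcal/mol higher from the partners' complex than from the isolated molecules. In electronic energy the saddle point stands at a barrier of 36.7 kcal/mol in electronic energy above the complex of both partners. In free energy it stands at a barrier of 37.3 kcal/mol in free energy above the partners' complex. The potential stands in for ωB97M-V/def2-TZVPD.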